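I start with what is drawn. The reactant is `C[CH2:7][O:3][C@@H:2](C)[O:1]N`. C2 is a carbon with one hydrogen and one methyl group, and it is bonded to two oxygens. O3 is the oxygen of the ethoxy group and joins C2 to the methylene carbon C7. O1 bears an amino group. C7 carries a methyl group of its own.

Now the products. I get `C[CH:2]=[O:3]` and `C[CH2:7][O:1]N`. I compare them with the reactant atom by atom. C7-O1 forms. C7-O3 breaks. C2-O1 breaks. C2-O3 rises to a double bond. The ethyl group moves from one oxygen to the other, and the aldehyde is what remains. The four reacting atoms O1, C2, O3 and C7 close a ring of four atoms at the transition state.

What would one expect from the structures alone? The forecaster reasoned that O1 is the oxygen that leaves C2 readily, since the nitrogen beside it could steady the charge that builds on O1. It reasoned that the lone pair on O3 would support the positive charge growing on C2. The forecaster thought that free ions could not form without a solvent, so O1 should swing over to C7 and push O3 off. It expected C2-O1 to stretch cheaply before O1 has a usable line of attack on C7. The forecaster therefore expected C2-O1 to change before C7-O1, and it expected a path in two stages through one transition state. The forecaster pictured partial bonds from C7 to both oxygens at the top, and it guessed a central transition state. It judged that a four-centre alkyl shift with charge separation should be costly, and it guessed its barrier from that.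

Now I walk the path. I need conventions before any number. For the energies, the level is B3LYP-D3(BJ)/def2-SVP in the gas phase and the energies are given in electronic energy, unless something else is named; a barrier is counted from the minimum at the reactant end of the path. For the bonds, the bond orders are of Wiberg's kind, in the IAO basis and the charges are IAO charges.

I go straight to the top and look at the three bonds around C7 and C2. There, 37% into the stretch of the path in which the bonds change, the electronic energy at B3LYP-D3(BJ)/def2-SVP in the gas phase stands at 65.5 kcal/mol above the minimum at the reactant end of the path; C7-O1 is 2.06 Å long (bond order 0.37), C7-O3 is 2.18 Å long (0.35), C2-O1 is 1.57 Å long (0.69). Where does that put the saddle point? The blind forecast that the transition state would be central holds: judged by how far the bond changes have come, the transition state is central.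

How high is the climb? The calculation finds a barrier in electronic energy above the minimum at the reactant end of the path at B3LYP-D3(BJ)/def2-SVP in the gas phase that comes to 65.5 kcal/mol. A single-point energy on the same geometry yields a barrier in electronic energy above the minimum at the reactant end of the path at ωB97M-V/def2-TZVP//B3LYP-D3(BJ)/def2-SVP in the gas phase that comes to 69.4 kcal/mol. On the height, the blind forecast of 48.0 kcal/mol for the barrier in electronic energy above the minimum at the reactant end of the path at B3LYP-D3(BJ)/def2-SVP in the gas phase came out 17.5 kcal/mol too low.

Next I ask how the three bonds compare at the top. I take C7-O3 as my reference. At the transition state, C7-O1 is less advanced than C7-O3. Also, C7-O3 is further along than C2-O1 at the transition state.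

Then the midpoints of change along the path. C7-O3 reaches half of its change at 30% of the stretch of the path in which the bonds change. C7-O1 reaches half of its change at 44% of that stretch. C2-O1 reaches half of its change at 55% of that stretch. As to the sequence, the blind forecast that C2-O1 would change before C7-O1 along the path has the numbers leaning against it: they put C7-O1 ahead, though not by enough on every measure for a firm call.

What about the form of the path as a whole? The forecast that the path would run in two stages does not hold: the path has a single stage.

I finish at the product end and check what is left between C2 and O1, and how the ethyl carbon sits on its new oxygen. Here, 99% into the stretch of the path in which the bonds change, the electronic energy at B3LYP-D3(BJ)/def2-SVP in the gas phase stands at 12.1 kcal/mol above the minimum at the reactant end of the path; C7-O1 is 1.44 Å long (bond order 0.93), C7-O3 is 2.71 Å long (0.01), C2-O1 is 2.14 Å long (0.13).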